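Which bonds does the step `CC(C)(C)[CH2:3][C:8][N:1](C)C>>CC(C)(C)/[CH:3]=[CH:8]/[N:1](C)C` make and break, and what stands at its reacting atoms? H3-C8 has to be made and H3-C3 has to be broken. As drawn, from left to right, this step is a 1,2-shift of hydrogen in a singlet carbene. The reactant is the carbene `C[N:1](C)[C:8][CH2:3]C(C)(C)C`. Its carbene carbon, C8, has two neighbours, N1 of a dimethylamino group and C3. C3 is a methylene carbon, and it carries H3, a second hydrogen and a tert-butyl group. The product is the enamine `C[N:1](C)/[CH:8]=[CH:3]/C(C)(C)C`. Here C8 has three neighbours: N1, the former H3 and C3. C3-C8 rises to a double bond, and C3 carries one hydrogen and the tert-butyl group. As drawn, the tert-butyl group and the dimethylamino group stand trans to each other across that double bond. A reaction energy is the difference between the reactant and the product, each at its lowest located minimum; one set of geometries, optimised at B3LYP-D3(BJ)/def2-SVP, serves both levels; the comparison is of electronic energies in the gas phase. From B3LYP-D3(BJ)/def2-SVP to B3LYP-D3(BJ)/def2-TZVP this step's reaction energy goes from -33.2 kcal/mol to -32.1 kcal/mol: the reaction energy shifts by +1.1 kcal/mol. In this class, with 117 steps counted, the same change of level shifts the reaction energy by +1.5 kcal/mol in the median, by +0.7 kcal/mol to +2.2 kcal/mol in eight of ten; this step, one of those counted, lies inside that span. With a further step of this class in hand, the estimate of the reaction energy at B3LYP-D3(BJ)/def2-TZVP is the value at B3LYP-D3(BJ)/def2-SVP plus 1.5 kcal/mol, give or take 0.8 kcal/mol, as far as that span reaches from the median; what the margin covers is the shift's spread among the counted steps, not the error of either level. On this step: -33.2 kcal/mol plus 1.5 kcal/mol gives -31.7 kcal/mol, against -32.1 kcal/mol at B3LYP-D3(BJ)/def2-TZVP, a gap of 0.4 kcal/mol, inside the margin.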